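The forecaster thought first of the methoxy group in `C=C/[CH:9]=[C:3](/[O:5]C)[NH2:4]`, which has to leave one carbon atom and arrive at the neighbouring one. As drawn, C3 carries both the amino group N4 and the methoxy oxygen O5, and C9 is the next carbon of the chain, bearing the vinyl group. In the product `C=C[CH:9]([O:5]C)[C-:3]=[NH2+:4]` the oxygen sits on C9, C3 has a formal negative charge and N4 a formal positive one.

What does that mean for the energy? The forecaster reasoned that separating charge with no medium around the molecule would be costly. It expected the step to run strongly against the energy gradient. The forecaster argued that the amino group would feed electron density toward the carbon losing its oxygen, and that the vinyl group would spread out some of the change at C9. In the forecaster's view neither help would make up for the lost conjugation of the chain and for the charge separation. The forecaster also judged a bridging oxygen to be poorly set up in orbital terms, and it expected a barrier above those usual for pericyclic shifts.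

Where along the path would the saddle point lie? The forecaster reasoned that a costly product should pull the transition state toward itself, so that its geometry would already look like the product.

And the two distances? The forecaster pictured an oxygen atom bridging both carbons through two stretched, weak partial bonds. It expected the breaking C3-O5 contact to be the longer of the two, since the saddle point should be product-like.

Now to the computed geometry. In the starting structure the calculation has C3-O5 measuring 1.35 Å at the reactant end of the path. At the saddle point the optimised structure has C3-O5 measuring 1.83 Å at the transition state. The forecast of 2.05 Å for C3-O5 is 0.22 Å longer than the calculated value.

The other contact is the one that O5 makes to C9. Here the saddle point shows C9-O5 measuring 1.91 Å, and the finished bond appears as C9-O5 measuring 1.42 Å at the product end of the path. On this distance, the blind forecast of 1.95 Å for C9-O5 at the transition state is 0.04 Å longer than the calculated value and counts as a hit. The guess that the breaking C3-O5 contact would be the longer of the two does not hold: at the saddle point it is the shorter.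

How far have the two bonds come in terms of bond order? A convention is needed before that: by bond order is meant the Wiberg bond order in the IAO basis, by charge the IAO charge, at B3LYP-D3(BJ)/def2-SVP. In the calculation, C9-O5 has made 44% of its change in bond order at the transition state, and C3-O5 has made 59% of its change in bond order. On average the two forming and breaking bonds stand at 52% of their change in bond order. As to the place of the saddle point on the path, the blind forecast that the transition state would be late does not hold: the transition state is central.

What happens to the charges on the three atoms of the bridge? C3 starts with 0.33 e on C3 at the reactant end of the path and C9 with -0.32 e on C9. The same two atoms then carry -0.10 e on C3 at the transition state and 0.06 e on C9. For the oxygen the values are -0.33 e on O5 at the reactant end of the path and -0.40 e on O5 at the transition state.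

How high is the climb? For the energies, barriers are counted from the minimum at the reactant end of the path; unless something else is named they are given in electronic energy, in the gas phase, at ωB97M-V/def2-TZVP//B3LYP-D3(BJ)/def2-SVP. Between its end points the step has a reaction energy of 45.3 kcal/mol in electronic energy between the minima at the two ends of the path at ωB97M-V/def2-TZVP//B3LYP-D3(BJ)/def2-SVP in the gas phase. The shift of the methoxy group is computed with a barrier in electronic energy above the minimum at the reactant end of the path at ωB97M-V/def2-TZVP//B3LYP-D3(BJ)/def2-SVP in the gas phase that comes to 93.9 kcal/mol. The blind forecast of 55.0 kcal/mol for the barrier in electronic energy above the minimum at the reactant end of the path at ωB97M-V/def2-TZVP//B3LYP-D3(BJ)/def2-SVP in the gas phase lies 38.9 kcal/mol under the calculated value.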